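The reaction as drawn is `O=C[c:4]1nc[cH:2][n:5][n:9]1.CC(C)(C=O)[C:1]#[CH:3]>>CC(C)(C=O)[c:1]1[cH:2]cn[c:4](C=O)[cH:3]1.[N:5]#[N:9]`, and its structures show which groups sit on the reacting atoms: a formyl group on ring carbon C4, a hydrogen on ring carbon C2, a hydrogen on alkyne carbon C3, and on alkyne carbon C1 a carbon that bears two methyl groups and a further formyl group. As drawn, from left to right, this step is a Diels-Alder reaction of a triazine or pyridazine with an alkyne in which dinitrogen leaves in the same kinetic step. From the saddle point the path followed at this level leads down to the aromatic ring and dinitrogen and passes the bicyclic adduct's geometry without stopping at a minimum. The triazine `O=C[c:4]1nc[cH:2][n:5][n:9]1` is a six-membered ring of three nitrogen atoms and three carbon atoms. N5 and N9 are neighbours in this ring, with N9 bonded to C4 and N5 bonded to C2, and C4 stands opposite C2 across the ring. The alkyne `[CH:3]#[C:1]C(C)(C)C=O` is terminal, and C1 and C3 share its triple bond. Two carbon-carbon bonds form: C4-C3 joins the formyl-bearing ring carbon to the hydrogen-bearing alkyne carbon, and C2-C1 joins the hydrogen-bearing ring carbon to the substituted alkyne carbon. Two carbon-nitrogen bonds of the ring break, C4-N9 and N5-C2. N5 and N9 depart as dinitrogen, `N#N`. New in `CC(C)(C=O)[c:1]1[cH:2]cn[c:4](C=O)[cH:3]1` is a pyridine ring with one nitrogen atom, in which C4 bears the formyl group, C1 bears the carbon with the two methyl groups, and C2 and C3 each bear a hydrogen. Counted from the separated molecules: electronic energies, gas phase, geometries from B3LYP-D3(BJ)/def2-SVP throughout. The barrier of this step: 29.2 kcal/mol at B3LYP/def2-SVP; 18.5 kcal/mol at B3LYP-D3(BJ)/def2-SVP; the move, -10.7 kcal/mol. The median move among 296 steps of its class computed alike is -10.0 kcal/mol; eight of ten moves range from -11.9 kcal/mol to -8.5 kcal/mol: this step lies inside that span. What carries over to a next step computed alike is the barrier at B3LYP/def2-SVP plus the class's median, with an allowance of 1.9 kcal/mol, as an estimate of the barrier at B3LYP-D3(BJ)/def2-SVP: for eight of ten or more of the counted steps the allowance was enough. This step's own two misses: 10.7 kcal/mol with nothing added, 0.7 kcal/mol with the median added (19.2 kcal/mol against 18.5 kcal/mol); the second is within the allowance. This step is one of the 296 steps counted.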